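Bonds to make and break, read from the labels in `[CH2:8]=[O+:7][O-:4].COc1ccccc1[CH:2]=[CH2:5]>>COc1ccccc1[C@@H:2]1[O:4][O:7][CH2:8][CH2:5]1`: C8-C5 and O4-C2 are the two new bonds, and no bonded pair of atoms on the left comes apart completely on the right.

As drawn, from left to right, this step is a 1,3-dipolar cycloaddition of a carbonyl oxide to an alkene.

The left side has two separate molecules. The carbonyl oxide `[CH2:8]=[O+:7][O-:4]` is a chain of three heavy atoms: C8 is a methylene carbon double-bonded to O7, O7 carries the formal plus charge, and O4 at the other end carries the formal minus charge. The alkene `COc1ccccc1[CH:2]=[CH2:5]` is a styrene with a methoxy group ortho to the vinyl group. In its vinyl group, C2 is the carbon attached to the benzene ring and C5 is the terminal methylene carbon.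

The right side has one molecule, `COc1ccccc1[C@H:2]1[CH2:5][CH2:8][O:7][O:4]1`, with a five-membered ring containing two adjacent oxygens. C8-O7 drops to a single bond, and C5-C2 drops to a single bond. The formal charges on O7 and O4 are gone from the product as drawn. The pairing is also fixed by the drawing: the methylene carbon C8 bonds to the methylene carbon C5, while the terminal oxygen O4 bonds to C2, the carbon bearing the aryl group. In the product, C2 is a stereocentre, drawn as a single configuration.

A single level serves throughout, B3LYP-D3(BJ)/def2-SVP in the gas phase, for geometries and harmonic frequencies too; throughout this class two molecules become one; both reaction energies are taken between the separate, relaxed molecules of the two sides, the reactant side's energy being taken off the product side's; each species counts as an ideal gas at 1 atm, 298.15 K.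

For this step the calculation gives a reaction energy of -67.7 kcal/mol in electronic energy and of -49.4 kcal/mol in free energy: its correction is +18.3 kcal/mol.

By itself the entropy term is +14.5 kcal/mol: of two molecules' translation and rotation only one molecule's is left in the product; beside the entropy term stands +3.8 kcal/mol of zero-point energy and thermal enthalpy.

Class aside, over 22,021 computed steps in which two molecules become one, none larger than 28 non-hydrogen atoms, +18.1 kcal/mol is the median correction, and from +16.1 kcal/mol to +19.7 kcal/mol lie four in five; where no class is known, add 18.1 kcal/mol to the electronic reaction energy and keep a margin of 2.0 kcal/mol. The margin is too narrow for some kinds of joining, though, whose correction is only about 15 kcal/mol.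

In this class by itself 241 steps are counted: a median correction of +17.9 kcal/mol, with four in five from +17.2 kcal/mol to +18.6 kcal/mol; this step's own correction lies inside that range.

On a further step of the class the estimate of the reaction energy in free energy is its electronic reaction energy plus 17.9 kcal/mol, give or take 0.7 kcal/mol, that range's farthest reach from its median; such a margin covers the correction alone and says nothing of how accurate either reaction energy is.

On this step, by the count of molecules alone, -67.7 kcal/mol plus 18.1 kcal/mol gives -49.6 kcal/mol, 0.2 kcal/mol from the computed -49.4 kcal/mol: inside the count's margin of 2.0 kcal/mol.

The class's rule on this step: -67.7 kcal/mol plus 17.9 kcal/mol gives -49.8 kcal/mol, 0.4 kcal/mol from the computed -49.4 kcal/mol, inside the class's margin of 0.7 kcal/mol; on this step the rule by the count of molecules is the closer of the two.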